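`C[C:8]#[N+:5][O-:9].C1C[C:4](=[O:6])C1`

As drawn, a methyl group sits on C8 of acetonitrile oxide, and two ring methylene groups flank C4 of cyclobutanone: `C[C:8]#[N+:5][O-:9].C1C[C:4](=[O:6])C1>>C[C:8]1=[N:5][O:9][C:4]2(CCC2)[O:6]1`. The step drawn here, read from left to right, is a 1,3-dipolar cycloaddition of a nitrile oxide to a carbonyl group. In acetonitrile oxide, C8 is triple-bonded to N5, which carries a formal positive charge and is bonded to O9, which carries a formal negative charge. Cyclobutanone is a ring of four carbons, and C4 is its carbonyl carbon, double-bonded to O6. On the product side stands a neutral spiro compound, in which C4 is the one atom shared by the ring of four carbons and a new five-membered ring of C8, N5, O9, C4 and O6. Two bonds form: C8-O6 joins the nitrile carbon to the carbonyl oxygen, and O9-C4 joins the oxide oxygen to the carbonyl carbon. O6-C4 drops to a single bond, and C8-N5 is drawn as a double bond. C4 now bears O6 and O9 beside its two ring carbons. Electronic energies in the gas phase are used throughout; both levels are run on one set of geometries, from B3LYP-D3(BJ)/def2-SVP; by reaction energy is meant the difference between the separate, relaxed molecules of the two sides. This step's reaction energy is -27.9 kcal/mol at B3LYP/def2-SVP and -32.4 kcal/mol at B3LYP-D3(BJ)/def2-SVP; that is a shift of -4.5 kcal/mol. In this class, with 73 steps counted, the median shift is -5.1 kcal/mol, with eight of ten between -5.7 kcal/mol and -4.2 kcal/mol; this step is among those counted and lies inside that span. As to a further step of the class, take 5.1 kcal/mol off the value at B3LYP/def2-SVP, and the result estimates that step's reaction energy at B3LYP-D3(BJ)/def2-SVP, with a margin of 0.9 kcal/mol, as far as that span reaches from the median; that margin is on the change of level alone. For this step the rule yields -27.9 kcal/mol less 5.1 kcal/mol, that is -33.0 kcal/mol; the calculation at B3LYP-D3(BJ)/def2-SVP has -32.4 kcal/mol; the two values lie 0.6 kcal/mol apart, inside the margin.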